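Which bonds change, and at what cost, when `COC(=O)[c:3]1[cH:9][cH:6]oc(=O)[cH:4]1` meets `CO[C:2]#[CH:5]`? In the pyrone, C4 lies between C3 and the lactone carbonyl carbon, and C3 carries the ester group. C6 is bonded to the ring oxygen and to C9. In the alkyne, C2 carries the methoxy group, and C5 is the terminal carbon with one hydrogen.

As drawn, the step is `COC(=O)[c:3]1[cH:9][cH:6]oc(=O)[cH:4]1.CO[C:2]#[CH:5]>>COC(=O)[C:3]1=[CH:9][C@H:6]2OC(=O)[C@@H:4]1[CH:5]=[C:2]2OC`. Two bonds form in it, C4-C5 and C6-C2. C3-C9 rises to a double bond, C4-C3 and C9-C6 drop to single bonds, and C5-C2 drops to a double bond. As drawn, from left to right, this step is a Diels-Alder reaction of a 2-pyrone with an alkyne.

From these structures one would expect the pyrone to act as the acceptor and the alkyne as the donor. The forecaster reasoned that the lactone carbonyl and the ester group would pull electron density out of the ring, and that the methoxy group would push density into the alkyne. It reasoned that C5 would be the nucleophilic end of the alkyne and that C4 would be the most electrophilic end of the diene. The forecaster expected C4-C5 to change ahead of C6-C2 on this pairing. The forecaster expected one stage and no zwitterionic intermediate. The forecaster thought that an alkyne would be a poor partner but that the donor-acceptor match would lower the barrier, and it guessed a figure for that barrier. The forecaster expected the lagging C6-C2 bond to keep the transition state from being very early, and it guessed a central position.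

Now the calculation. For its energies, unless something else is named, an energy here is an electronic energy at B3LYP-D3(BJ)/def2-SVP in the gas phase, and a barrier is counted from the complex of the two partners. For its bonds, the charges are IAO charges and the bond orders are of Wiberg's kind, in the IAO basis.

The atoms to watch are the pairs C4 with C5 and C6 with C2: 1% into the stretch of the path in which the bonds change, the electronic energy at B3LYP-D3(BJ)/def2-SVP in the gas phase stands at 14.4 kcal/mol above the complex of the two partners; C4-C5 is 2.63 Å long (bond order 0.05), C6-C2 is 2.61 Å long (0.05).

Where does the transition state lie? The transition state lies at 38% of the stretch of the path in which the bonds change. The climb to it comes out as a barrier of 25.8 kcal/mol in electronic energy above the complex of the two partners at ωB97M-V/def2-TZVP//B3LYP-D3(BJ)/def2-SVP in the gas phase. The path's own profile has a barrier of 24.0 kcal/mol in electronic energy above the complex of the two partners at B3LYP-D3(BJ)/def2-SVP in the gas phase. The blind forecast of 22.0 kcal/mol for the barrier in electronic energy above the complex of the two partners at B3LYP-D3(BJ)/def2-SVP in the gas phase lies 2.0 kcal/mol under the calculated value and counts as a hit. As to the place of the saddle point, the blind forecast that the transition state would be central does not hold: the two forming bonds have made 31% of their change in bond order at the transition state, on average: by that measure (under 40% early, over 60% late) it is early; where it lies on the way, in per cent of the stretch, is another measure.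

Do the two forming bonds change together or one after the other? At the transition state, C4-C5 and C6-C2 are about equally far along. C4-C5 reaches half of its change at 51% of the stretch of the path in which the bonds change, and C6-C2 reaches half of its change at 51% of that stretch. Regarding the sequence, the blind forecast that C4-C5 would change before C6-C2 along the path stays open: the calculation does not settle it. The forecast that the path would run in one stage holds: the path has a single stage.

Returning to C4-C5 and C6-C2, 51% into the stretch of the path in which the bonds change, the electronic energy at B3LYP-D3(BJ)/def2-SVP in the gas phase stands at 20.9 kcal/mol above the complex of the two partners; C4-C5 is 2.16 Å long (bond order 0.49), C6-C2 is 2.07 Å long (0.49). The point at 51% of that stretch is not the path's end: its energy stands 61.6 kcal/mol above the minimum at the product end of the path. The step has a reaction energy in electronic energy between the minima at the two ends of the path at B3LYP-D3(BJ)/def2-SVP in the gas phase that comes to -40.7 kcal/mol.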